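The methyl member: `CC(C)C[C:1]([C:5](C)=[O:6])=[C:8]=[O:10].C[CH:7]=[O:2]>>CC(C)C[C:1]1=[C:5](C)[O:6][C@@H:7](C)[O:2][C:8]1=[O:10]`

The trifluoromethyl member: `CC(C)C[C:1]([C:5](C)=[O:6])=[C:8]=[O:10].FC(F)(F)[CH:7]=[O:2]>>CC(C)C[C:1]1=[C:5](C)[O:6][C@@H:7](C(F)(F)F)[O:2][C:8]1=[O:10]`

One class holds both reactions shown: taken from left to right as drawn, either one is a [4+2] cycloaddition of an alpha-oxoketene with a carbonyl compound to a 1,3-dioxin-4-one.

The single change between the two reactions is one group: a methyl group in the methyl member, a trifluoromethyl group in the trifluoromethyl member. The left-hand side of each reaction holds two molecules. One of them, the same in both members, is the alpha-oxoketene `CC(C)C[C:1]([C:5](C)=[O:6])=[C:8]=[O:10]`. Its C1 is double-bonded to C8, and C8 is double-bonded to O10. C1 also carries C5, the carbonyl carbon of an acetyl group with O6 as its oxygen, and an isobutyl chain. The other molecule is an aldehyde with C7 double-bonded to O2: `C[CH:7]=[O:2]` in the methyl member, `FC(F)(F)[CH:7]=[O:2]` in the trifluoromethyl member. The right-hand side of each reaction is one molecule with a six-membered ring: `CC(C)C[C:1]1=[C:5](C)[O:6][C@@H:7](C)[O:2][C:8]1=[O:10]` in the methyl member, `CC(C)C[C:1]1=[C:5](C)[O:6][C@@H:7](C(F)(F)F)[O:2][C:8]1=[O:10]` in the trifluoromethyl member. The ring atoms, in sequence, are C1, C5, O6, C7, O2 and C8. Two bonds are new on the right-hand side: O6-C7 forms and C8-O2 forms. Three double bonds of the left-hand side are gone: O6-C5 drops to a single bond, C1-C8 drops to a single bond and C7-O2 drops to a single bond. C5-C1 rises to a double bond. The changed group sits directly on C7, an atom whose bonds change. On the left-hand side C7 is the aldehyde carbon. On the right-hand side it is the ring carbon between O6 and O2.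

The reaction energies compared are electronic ones, for the gas phase; a difference of 1.0 kcal/mol or less is too close to call; above that, the lower reaction energy is the more negative or less positive one; a reaction energy is, for both members, the difference between the separate, relaxed molecules of the two sides, left-hand side subtracted from right-hand side; the structures of reactants and products were optimised once, at B3LYP-D3(BJ)/def2-SVP, and both levels use them.

Taken at B3LYP-D3(BJ)/def2-SVP, the reaction energy is -34.2 kcal/mol in the methyl member's case and -37.3 kcal/mol in the trifluoromethyl member's; the trifluoromethyl member's reaction energy is the lower of the two, by 3.1 kcal/mol.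

The reaction energies at B3LYP-D3(BJ)/def2-TZVP are -26.6 kcal/mol (the methyl member) and -27.3 kcal/mol (the trifluoromethyl member), 0.7 kcal/mol from each other: no lower member is named.

The difference, the trifluoromethyl member's reaction energy less the methyl member's, is what a formal exchange would cost or give: the trifluoromethyl member's reaction forwards together with the methyl member's backwards.

Between B3LYP-D3(BJ)/def2-SVP and B3LYP-D3(BJ)/def2-TZVP the shifts in reaction energy are +7.6 kcal/mol for the methyl member, +10.0 kcal/mol for the trifluoromethyl member; with its sign, the difference is -3.1 kcal/mol before and -0.7 kcal/mol after the change, 2.4 kcal/mol apart.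

For this class the count runs over 828 pairs, which draw on 470 reactions: by size, reaction energies shift by 7.5 kcal/mol in the median and differences change by 0.5 kcal/mol; eight in ten differences change by no more than 1.0 kcal/mol; a lower member can be named at B3LYP-D3(BJ)/def2-SVP in 555 pairs: at B3LYP-D3(BJ)/def2-TZVP the same member is lower in 506, the other in none, and the call is too close in 49; the pairs counted for the class include this pair.

In the case of one more pair from this class, take the difference as it stands at B3LYP-D3(BJ)/def2-SVP and use that value at B3LYP-D3(BJ)/def2-TZVP: eight pairs out of ten stay within 1.0 kcal/mol; the lower member stays the lower in 506 of 555 pairs that can be ranked; single reaction energies are shifted at least twice as much, 7.5 kcal/mol against 0.5 kcal/mol in the median; the 1.0 kcal/mol reflects how the differences scatter, not how accurate either level is.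

In this pair the difference changes by 2.4 kcal/mol, outside the rule's 1.0 kcal/mol; and a ranking is possible at B3LYP-D3(BJ)/def2-SVP (the trifluoromethyl member lower) but not at B3LYP-D3(BJ)/def2-TZVP.

How often such an estimate holds was counted on some computed cases of the class; for further cases it may hold less often.

The reaction energies are better taken from ωB97M-V/def2-TZVP, which on the same geometries gives -33.7 kcal/mol for the methyl member and -34.7 kcal/mol for the trifluoromethyl member.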